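`O[CH:3]([OH:1])[N:4]1C[O:8]1`

Four atoms carry every change in this step: O1, C3, N4 and O8, and at the saddle point these reacting atoms form a ring of four. What has to be known before any energy is asked for? The connections, read from the drawn structures. The reactant is `O[CH:3]([OH:1])[N:4]1C[O:8]1`. Here N4 and O8 share a three-membered ring with one methylene carbon, and N4 holds C3 outside that ring. C3 bears two hydroxyl groups, and O1 is the oxygen of one of them. The product is `O[CH:3]1[O:8]C[N:4]1[OH:1]`. In it C3 and the methylene carbon are each joined to both N4 and O8, and these atoms make up a four-membered ring.

Which bonds must change to get from one drawing to the other? N4-O8 breaks and C3-O1 breaks; N4-O1 forms and C3-O8 forms. In words, the hydroxyl group on C3 passes to its neighbour N4, while O8 passes from N4 to C3. The link between C3 and N4 stays, and so does the second hydroxyl group on C3.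

A sceptic now asks what a barrier for this exchange is counted from, and with what method the structures were found. For all that comes next, the level is B3LYP-D3(BJ)/def2-SVP in the gas phase and the energies are given in electronic energy, unless something else is named; a barrier is counted from the minimum at the reactant end of the path.

How high is the saddle point, then, and how does the answer depend on the level that is asked? As computed, on the geometries optimised at B3LYP-D3(BJ)/def2-SVP, the saddle point's and those of the minima on both sides, the barrier in electronic energy above the minimum at the reactant end of the path in the gas phase comes to 53.3 kcal/mol at B3LYP-D3(BJ)/def2-SVP, 67.1 kcal/mol at M06-2X/def2-TZVP and 60.3 kcal/mol at ωB97M-V/def2-TZVP.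

What does the step give back between its two minima? At the geometry's own level the calculation finds a reaction energy in electronic energy between the minima at the two ends of the path at B3LYP-D3(BJ)/def2-SVP in the gas phase that comes to -3.9 kcal/mol. The single points at the next level yield a reaction energy in electronic energy between the minima at the two ends of the path at M06-2X/def2-TZVP//B3LYP-D3(BJ)/def2-SVP in the gas phase that comes to -0.3 kcal/mol. The remaining level has a reaction energy in electronic energy between the minima at the two ends of the path at ωB97M-V/def2-TZVP//B3LYP-D3(BJ)/def2-SVP in the gas phase that comes to -2.2 kcal/mol.

What remains to be known is the distance of each single-point barrier from that of the geometry's own level, taken in the same order. For the one level, set against B3LYP-D3(BJ)/def2-SVP, M06-2X/def2-TZVP//B3LYP-D3(BJ)/def2-SVP raises the barrier, counted from the minimum at the reactant end of the path, by 13.8 kcal/mol, both in electronic energy in the gas phase. For the other, set against B3LYP-D3(BJ)/def2-SVP, ωB97M-V/def2-TZVP//B3LYP-D3(BJ)/def2-SVP raises the barrier, counted from the minimum at the reactant end of the path, by 7.0 kcal/mol, both in electronic energy in the gas phase.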